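What I look at first on a scheme like this is which groups sit on the atoms that react. The step as drawn is `COC(=O)[C:1](/[CH:6]=[N:9]/C)=[N+:8]=[N-:5]>>COC(=O)[c:1]1[cH:6][n:9](C)[n:5][n:8]1`. On the left, C1 carries the methyl ester group and the diazo unit, with N8 bonded to C1 and N5 at the open end. N8 bears the formal positive charge and N5 the formal negative one. Next to C1 stands C6, a carbon with one hydrogen, double-bonded to N9, and N9 carries a methyl group. On the right, C1, C6, N9, N5 and N8 make up a five-membered ring, with the ester group still on C1 and the methyl group still on N9. The new bond is N9-N5, and it closes the ring. As drawn, from left to right, this step is a ring closure of an alpha-diazoimine to a 1,2,3-triazole.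

The saddle point and the minima on both sides were optimised at B3LYP-D3(BJ)/def2-SVP, and every other level here is a single point on those geometries. How high is the barrier to making N9-N5? How far does that number differ from one level to the next, and what does each level give for the reaction energy?

Barriers are counted from the reactant at its lowest located minimum; unless something else is named they are given in electronic energy, in the gas phase, at B3LYP-D3(BJ)/def2-SVP. The step faces a barrier in electronic energy above the reactant at its lowest located minimum at B3LYP-D3(BJ)/def2-SVP in the gas phase that comes to 7.4 kcal/mol. For the two sides the calculation has a -17.5 kcal/mol reaction energy in electronic energy between the separate, relaxed molecules of the two sides at B3LYP-D3(BJ)/def2-SVP in the gas phase.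

Take the basis set next. One single point gives a barrier in electronic energy above the reactant at its lowest located minimum at B3LYP-D3(BJ)/6-31G(d)//B3LYP-D3(BJ)/def2-SVP in the gas phase that comes to 6.9 kcal/mol, alongside a -18.3 kcal/mol reaction energy in electronic energy between the separate, relaxed molecules of the two sides at B3LYP-D3(BJ)/6-31G(d)//B3LYP-D3(BJ)/def2-SVP in the gas phase. Going from B3LYP-D3(BJ)/def2-SVP to B3LYP-D3(BJ)/6-31G(d)//B3LYP-D3(BJ)/def2-SVP, in electronic energy in the gas phase, moves the barrier, counted from the reactant at its lowest located minimum, by 0.5 kcal/mol, which counts as about the same. Another basis set brings a barrier in electronic energy above the reactant at its lowest located minimum at B3LYP-D3(BJ)/def2-TZVP//B3LYP-D3(BJ)/def2-SVP in the gas phase that comes to 8.4 kcal/mol, alongside a -15.3 kcal/mol reaction energy in electronic energy between the separate, relaxed molecules of the two sides at B3LYP-D3(BJ)/def2-TZVP//B3LYP-D3(BJ)/def2-SVP in the gas phase.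

Three levels remain, each built on another functional. The first of them returns a barrier in electronic energy above the reactant at its lowest located minimum at PBE0-D3(BJ)/def2-SVP//B3LYP-D3(BJ)/def2-SVP in the gas phase that comes to 7.5 kcal/mol, alongside a -23.3 kcal/mol reaction energy in electronic energy between the separate, relaxed molecules of the two sides at PBE0-D3(BJ)/def2-SVP//B3LYP-D3(BJ)/def2-SVP in the gas phase. Going from B3LYP-D3(BJ)/def2-SVP to PBE0-D3(BJ)/def2-SVP//B3LYP-D3(BJ)/def2-SVP, in electronic energy in the gas phase, moves the barrier, counted from the reactant at its lowest located minimum, by 0.2 kcal/mol, which counts as about the same. The next has a barrier in electronic energy above the reactant at its lowest located minimum at ωB97X-D/def2-SVP//B3LYP-D3(BJ)/def2-SVP in the gas phase that comes to 8.8 kcal/mol, alongside a -23.4 kcal/mol reaction energy in electronic energy between the separate, relaxed molecules of the two sides at ωB97X-D/def2-SVP//B3LYP-D3(BJ)/def2-SVP in the gas phase. Going from B3LYP-D3(BJ)/def2-SVP to ωB97X-D/def2-SVP//B3LYP-D3(BJ)/def2-SVP, in electronic energy in the gas phase, raises the barrier, counted from the reactant at its lowest located minimum, by 1.4 kcal/mol. The last one, which changes the basis set as well, comes with a barrier in electronic energy above the reactant at its lowest located minimum at M06-2X/6-31G(d)//B3LYP-D3(BJ)/def2-SVP in the gas phase that comes to 10.6 kcal/mol, alongside a -22.2 kcal/mol reaction energy in electronic energy between the separate, relaxed molecules of the two sides at M06-2X/6-31G(d)//B3LYP-D3(BJ)/def2-SVP in the gas phase. Going from B3LYP-D3(BJ)/def2-SVP to M06-2X/6-31G(d)//B3LYP-D3(BJ)/def2-SVP, in electronic energy in the gas phase, raises the barrier, counted from the reactant at its lowest located minimum, by 3.2 kcal/mol.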